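`CCC[C:6](=O)[O:3]/[C:9](C)=[CH:7]\[C:5](C(F)(F)F)=[O:8]`

First thought on seeing the structures: what can the butanoyl carbon C6 reach in `CCC[C:6](=O)[O:3]/[C:9](C)=[CH:7]\[C:5](C(F)(F)F)=[O:8]>>CCC[C:6](=O)[O:8]/[C:5](C(F)(F)F)=[CH:7]\[C:9](C)=[O:3]`?

C6 is the carbonyl carbon of the butanoyl group, and it is bonded to O3. O3 sits on C9, which also bears the methyl group. C9 is double-bonded to C7, and C7 is joined to C5, which carries the trifluoromethyl group and the ketone oxygen O8. The drawing answers the question: the bond O8-C6 forms and the bond O3-C6 breaks. In the same step, C9-O3 rises to a double bond and O8-C5 drops to a single bond. C5-C7 rises to a double bond, and C7-C9 drops to a single bond. The butanoyl group has changed oxygens, and C9 has become the ketone carbon.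

As drawn, from left to right, this step is a 1,5-shift of an acyl group between the two oxygens of an enol ester of a 1,3-dicarbonyl compound.

What would somebody with only these drawings foresee? The forecaster reasoned that the trifluoromethyl group would make the carbonyl at C5 electron-poor and O8 a weak nucleophile. The forecaster expected the attack on C6 to develop slowly. It reasoned that moving the ketone carbonyl onto the methyl-bearing C9 would be stabilizing, and it concluded that the energy released would pull the transition state toward the reactant side. The forecaster expected a barrier somewhat above that of a symmetric case because of the weak oxygen. For the geometry, the forecaster pictured an early transition state with the departing O3 still close to C6. O8 should stand at a greater distance from C6 than O3, since the weak nucleophile would not yet have engaged fully.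

What sort of path connects the two ends? The optimised saddle point has a single imaginary frequency of 354i cm-1. The path runs in one stage.

What do the two bonds at C6 measure? The bond that breaks starts with an O3-C6 distance of 1.39 Å at the reactant end of the path, and the saddle point shows an O3-C6 distance of 1.79 Å at the transition state. The forecast of 1.90 Å for O3-C6 came out 0.11 Å too long, which counts as a hit.

The other oxygen comes next. The bond that forms ends with an O8-C6 distance of 1.40 Å at the product end of the path, and the saddle point shows an O8-C6 distance of 1.81 Å at the transition state. On this distance, the forecast of 2.00 Å for O8-C6 came out 0.19 Å too long.

Where does the charge sit along the way? By bond order is meant the Wiberg bond order in the IAO basis, by charge the IAO charge, at B3LYP-D3(BJ)/def2-SVP. For the acyl carbon, the path opens with C6 with a charge of 0.54 e at the reactant end of the path, and the saddle point carries C6 with a charge of 0.55 e at the transition state. The oxygen that leaves starts as O3 with a charge of -0.33 e at the reactant end of the path and appears at the saddle point as O3 with a charge of -0.39 e at the transition state. The oxygen that arrives starts as O8 with a charge of -0.39 e at the reactant end of the path and appears at the saddle point as O8 with a charge of -0.39 e at the transition state.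

How far have the bonds come at the saddle point? At C6 the structure has an O8-C6 bond order of 0.41 and an O3-C6 bond order of 0.43. Along the carbon chain it has a C5-C7 bond order of 1.40 and a C7-C9 bond order of 1.30. The two carbon-oxygen bonds that are drawn as changing between double and single have a C9-O3 bond order of 1.45 and an O8-C5 bond order of 1.42. Now the progress of the two bonds at C6: O8-C6 has made 44% of its change in bond order, and O3-C6 has made 56% of its change in bond order. The imaginary mode can be read the same way: O8-C6 makes up 46% of the stretching of the two forming and breaking bonds in the imaginary mode, and O3-C6 makes up 54% of the stretching of the two forming and breaking bonds in the imaginary mode. Across the pair, the two forming and breaking bonds have made 50% of their change in bond order on average at the transition state. The blind forecast that the transition state would be early does not hold: the saddle point is central.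

How high is the path, and where does it end? Energies are given in electronic energy at ωB97M-V/def2-TZVP//B3LYP-D3(BJ)/def2-SVP in the gas phase, unless something else is named, and a barrier is counted from the minimum at the reactant end of the path. The step as drawn carries a -1.2 kcal/mol reaction energy in electronic energy between the minima at the two ends of the path at ωB97M-V/def2-TZVP//B3LYP-D3(BJ)/def2-SVP in the gas phase. The climb itself comes out as a 14.5 kcal/mol barrier in electronic energy above the minimum at the reactant end of the path at ωB97M-V/def2-TZVP//B3LYP-D3(BJ)/def2-SVP in the gas phase. The blind forecast of 28.0 kcal/mol for the barrier in electronic energy above the minimum at the reactant end of the path at ωB97M-V/def2-TZVP//B3LYP-D3(BJ)/def2-SVP in the gas phase came out 13.5 kcal/mol too high.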